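`COC(=O)C[N@@+:9](C)([CH2:5][C:7]#[CH:3])[O-:8]`

The bonds at stake are C3-O8 and C5-N9, in the reaction `COC(=O)C[N@@+:9](C)([CH2:5][C:7]#[CH:3])[O-:8]>>COC(=O)C[N:9](C)[O:8][CH:3]=[C:7]=[CH2:5]`. C3-O8 forms and C5-N9 breaks.

As drawn, from left to right, this step is a [2,3] shift of propargylamine N-oxides to O-allenyl hydroxylamines.

What is the reactant? It is a neutral molecule with two formal charges on adjacent atoms: a positive nitrogen, N9, and a negative oxygen, O8. N9 carries four substituents: O8, a methyl group, a methylene group attached to a methyl ester, and C5.

What sits at the carbons of the reacting chain? C5 is a methylene carbon bonded to N9 and C7. C7 bears no hydrogen and is triply bonded to C3. C3 is the terminal alkyne carbon and bears one hydrogen. O8 and C3 are the two ends that become joined, and neither is bonded to the other in the reactant.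

What is new in the product? O8 is now bonded to C3, and neither N9 nor O8 carries a formal charge. N9 bears three substituents, with O8 as its link to the carbon chain. C7-C5 rises to a double bond, which makes C5 a terminal methylene. C3-C7, a triple bond in the reactant, is a double bond in the product. The three carbons now form an allene, and C3 bears O8 and one hydrogen.

Both barriers count from the reactant at its lowest located minimum, at B3LYP-D3(BJ)/def2-SVP, with geometries and harmonic frequencies of that level, as an ideal gas at 298.15 K and 1 atm; in this class one molecule passes through the saddle point. From electronic to Gibbs free energy a barrier adds three changes: zero-point energy, thermal enthalpy, and entropy times minus the temperature. For this step the calculation gives 15.8 kcal/mol in electronic energy and 13.7 kcal/mol in free energy: its correction is -2.1 kcal/mol. One molecule keeps its translation and nearly all its rotation: the entropy term alone comes to -0.4 kcal/mol. 36 of this class's steps give a median correction of -1.8 kcal/mol; their middle four fifths span -2.1 kcal/mol to -0.8 kcal/mol; the step told here lies at the lower end of that range. Expect a further step's barrier in free energy to be its electronic barrier less 1.8 kcal/mol, with a margin of 1.0 kcal/mol, as in at least four of five counted steps of the class. For this step the median correction gives 14.0 kcal/mol, the computed barrier 13.7 kcal/mol: a gap of 0.3 kcal/mol, inside the margin. B3LYP-D3(BJ)/def2-SVP puts this step's electronic barrier too low: on the same geometries ωB97M-V/def2-TZVP gives 24.6 kcal/mol.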